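`COC(=O)[N:5]=[N+:7]=[N-:9].c1cc(C[C:6]#[CH:8])co1>>COC(=O)[n:5]1[n:7][n:9][c:6](Cc2ccoc2)[cH:8]1`

`COC(=O)[N:5]=[N+:7]=[N-:9].FC(F)(F)OC[C:6]#[CH:8]>>COC(=O)[n:5]1[n:7][n:9][c:6](COC(F)(F)F)[cH:8]1`

As drawn, from left to right, either reaction is a 1,3-dipolar cycloaddition of an azide to an alkyne.

Both reactions share the azide, methoxycarbonyl azide, a chain of three nitrogen atoms, N5, N7 and N9, in which N5 carries the methoxycarbonyl group and N9 is the terminal atom. Both also share the alkyne unit: a terminal triple bond between C8, which bears a hydrogen atom, and C6, which bears a methylene carbon. In each reaction two bonds form, N5-C8 and N9-C6, and no bond breaks as drawn; the C8-C6 triple bond drops to a double bond. The azide ends thereby join the alkyne carbons in a five-membered ring of N5, N7, N9, C6 and C8. The one change lies on the methylene carbon. In the 3-furyl member that carbon is attached to a furan ring, five-membered with one oxygen atom, through a ring carbon one atom removed from the oxygen. In the trifluoromethoxy member it is attached to the oxygen of a trifluoromethoxy group, whose carbon bears three fluorine atoms. Either group thus stands on the methylene carbon next to C6, one atom removed from the reacting atoms, and neither group gains or loses a bond. The products are triazoles: N5 keeps the methoxycarbonyl group, C8 keeps its hydrogen atom, and C6 carries the methylene carbon with the 3-furyl group in one product and the trifluoromethoxy group in the other.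

The zero of both barriers is the separated molecules; a gap is called only where it is larger than 1.0 kcal/mol; the kind of energy and the medium stay the same throughout: electronic energy, in the gas phase; both levels are asked on one set of geometries, optimised at B3LYP-D3(BJ)/def2-SVP. At B3LYP-D3(BJ)/def2-SVP the calculation gives 13.3 kcal/mol for the 3-furyl member and 12.2 kcal/mol for the trifluoromethoxy member; the trifluoromethoxy member's is the lower by 1.1 kcal/mol. The barriers at B3LYP-D3(BJ)/def2-TZVP are 17.2 kcal/mol for the 3-furyl member and 16.3 kcal/mol for the trifluoromethoxy member; with 0.9 kcal/mol between the two, the barriers are too close to call. The barriers move by +3.9 kcal/mol for the 3-furyl member and by +4.1 kcal/mol for the trifluoromethoxy member between B3LYP-D3(BJ)/def2-SVP and B3LYP-D3(BJ)/def2-TZVP; taken as the trifluoromethoxy member's barrier less the 3-furyl member's, the gap is -1.1 kcal/mol at B3LYP-D3(BJ)/def2-SVP and -0.9 kcal/mol at B3LYP-D3(BJ)/def2-TZVP, a move of 0.2 kcal/mol. Among 420 counted pairs that 327 reactions of the class form, by size, the median move is 3.9 kcal/mol for a barrier and 0.3 kcal/mol for a gap, and eight gaps of ten move by 0.7 kcal/mol or less; the order that is called at B3LYP-D3(BJ)/def2-SVP, in 226 pairs, stands at B3LYP-D3(BJ)/def2-TZVP in 183, is turned round in 1 and is too close to call in 42; this pair is one of those counted. As for a further pair of this class, take the gap at B3LYP-D3(BJ)/def2-SVP as the estimate of the gap at B3LYP-D3(BJ)/def2-TZVP, usually to within 0.7 kcal/mol; a single barrier is another matter: its median move, 3.9 kcal/mol, is at least twice the gap's, 0.3 kcal/mol; none of these numbers says how accurate either level is. Here the gap moves by 0.2 kcal/mol and so lies within the 0.7 kcal/mol that eight of ten keep; the pair's order, called at B3LYP-D3(BJ)/def2-SVP, comes too close to call at B3LYP-D3(BJ)/def2-TZVP.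

How often such an estimate holds was counted on some computed cases of the class; for further cases it may hold less often.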